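How far along its path does the saddle point lie when boron moves in this molecule, and does this step go with the others of its class?

Let us begin with the drawing itself, reaction and labels included: `CO[B:7](OC)[CH2:9][C:5](c1ccc(Br)cc1)=[O:3]>>CO[B:7](OC)[O:3][C:5](c1ccc(Br)cc1)=[CH2:9]`. Start on the left and read off what sits on each reacting atom. Boron B7 carries two methoxy groups, and its third bond goes to the methylene carbon C9. C9 bears two hydrogens and stands next to the carbonyl carbon C5. C5 has three neighbours: C9, the oxygen O3 through a double bond, and a para-bromophenyl group. O3 is bonded to C5 alone.

Now read the right-hand side in the same way. B7 still carries its two methoxy groups, and its third bond now goes to O3, so this boron is bonded to three oxygens. O3 links B7 to C5. C5 keeps the para-bromophenyl group, and C9 is a methylene end, double-bonded to C5 and still bearing its two hydrogens.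

The step drawn here, read from left to right, is a 1,3-shift of boron from carbon to oxygen in an alpha-boryl ketone.

Let us go through the changes one bond at a time, since the four bonds make up the whole account. The new bond B7-O3 forms, joining boron to the carbonyl oxygen. The bond B7-C9 breaks, and the methylene carbon is freed from boron. C9-C5 rises to a double bond. C5-O3 drops to a single bond. One molecule goes in and one comes out, with the same atoms on both sides, and the four atoms B7, O3, C5 and C9 are the ones whose bonds change. The methoxy groups and the para-bromophenyl group stay where they are, on B7 and on C5. Of the four bonds, B7-O3 is the one that forms and B7-C9 is the one that breaks, and both of them run to the same boron.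

How far a bond has come means the share that it has made of its change in Wiberg bond order between the path's two ends; energies are electronic, at B3LYP-D3(BJ)/def2-SVP, in the gas phase, counted from the minimum at the reactant end of the path. The barrier comes to 28.8 kcal/mol, the reaction energy to -9.3 kcal/mol. The saddle point in numbers: B7-O3 1.58 Å (bond order 0.65) and B7-C9 1.90 Å (bond order 0.50). At the saddle point the two forming and breaking bonds have come 54% of their way on the mean; its class, 32 steps computed alike, has a median of 52%, with eight of ten from 50% to 54%: this step lies at the upper edge of that span, within a point of its end. Up to a reaction energy of -14.0 kcal/mol, their median, these steps make up the more downhill half, with saddle points at a median of 51%; the other half at 52%: within a point of each other: in this class the two halves do not part; this step is of the less downhill half. Beside two other classes computed alike, from the most downhill on, each with its median reaction energy and the median of how far the bonds have come at its saddle points: 662 steps of the kind a 1,3-dipolar cycloaddition of a nitrile sulfide to an alkene: -34.8 kcal/mol, 27%; this step's own class, 32 steps: -14.0 kcal/mol, 52%; 40 steps of the kind an uncatalysed transfer of two hydrogens from an alcohol to a carbonyl group: +5.8 kcal/mol, 51%. In this step's class the bonds have come within 2 points of the class's median in eight of ten or more of the steps: so much to allow for on a next step of the class. At the more reliable ωB97M-V/def2-TZVP the median reaction energy for the 1,3-dipolar cycloaddition of a nitrile sulfide to an alkene would be about -45 kcal/mol in place of -34.8 kcal/mol.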